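An aryl ring carrying a cyano group sits on one reacting carbon and a trifluoromethyl group on another in `N#Cc1cccc([C@H:7]2[CH:4]=[C:9](C(F)(F)F)[O:1]2)c1>>N#Cc1cccc(/[CH:7]=[CH:4]/[C:9](C(F)(F)F)=[O:1])c1`. The step drawn here, read from left to right, is a four-electron ring opening of a 2H-oxete. The reactant is built on a four-membered ring of O1, C7, C4 and C9, with the oxygen O1 standing between C7 and C9. C7 carries one hydrogen and the aryl ring, and it is the one stereocentre drawn in the molecule. On the aryl ring, the cyano group stands meta to C7. C4 carries one hydrogen and is joined to C9 by the double bond of the ring. C9 carries the trifluoromethyl group and has no hydrogen. The product is an open-chain trifluoromethyl ketone, with C9 as its carbonyl carbon and a carbon-carbon double bond linking that carbon's neighbour C4 to the aryl-bearing C7. To get there, O1-C7 breaks, and the ring is open. O1-C9 rises to a double bond, the carbonyl of the ketone. C9-C4 drops to a single bond. C4-C7 rises to a double bond, drawn trans, with the aryl ring and the ketone carbon C9 on opposite sides of it. C7 is no longer a stereocentre in the product. Each barrier stands above the reactant at its lowest located minimum; the geometries are those optimised in the gas phase, and a solvent model enters by single-point energies on them; barriers are told in electronic energy, at B3LYP-D3(BJ)/def2-SVP. The barrier of this step is 16.9 kcal/mol in the gas phase, 14.6 kcal/mol in a conductor-like polarizable continuum model of acetonitrile, a shift of -2.3 kcal/mol with the change of medium. Across the 318 steps counted in this class, the median shift of the barrier is -1.7 kcal/mol; eight of ten lie between -2.4 kcal/mol and -0.8 kcal/mol; this step belongs to those counted and lies within that span. Turning to a further step of this class, the barrier in the gas phase less 1.7 kcal/mol serves as the estimate of the one in the conductor-like model of acetonitrile, in most cases within 0.9 kcal/mol, the farthest that the span runs from its median; that margin is on the change of medium alone; at 0.9 kcal/mol the margin is over half of the median's 1.7 kcal/mol: the rule says which way the barrier shifts rather than how far. Carried out on this step, the rule gives 16.9 kcal/mol less 1.7 kcal/mol, that is 15.2 kcal/mol; the barrier computed in the conductor-like model of acetonitrile is 14.6 kcal/mol; the gap, 0.6 kcal/mol, lies inside the margin; with nothing taken off the gap would be 2.3 kcal/mol.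

How often such an estimate holds was counted on some computed cases of the class; for further cases it may hold less often.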